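`CC[N+:1](=[CH2:3])[O-:7].CCC[C:5]#[N:8]`

What else changes along with the barrier when the group on C5 is swapped from member to member?

Let us begin with the propyl member as drawn: `CC[N+:1](=[CH2:3])[O-:7].CCC[C:5]#[N:8]>>CCC[C:5]1=[N:8][CH2:3][N:1](CC)[O:7]1`. Look at the left side. N1 bears an ethyl group and a formal positive charge, and it is joined to a methylene end, C3, and to O7, which carries a formal negative charge. In the other molecule, C5 holds the propyl chain and is triple-bonded to N8, and N8 bears no further group. The partner `C=[N+]([O-])CC` is the same in all four members.

Now the bonds that every member shares. Two new bonds form, C3-N8 and O7-C5, and the reacting atoms C3, N8, C5, O7 and N1 make a ring of five atoms at the transition state. C3-N1 drops to a single bond, and N8-C5 goes from a triple bond as drawn to a double bond as drawn.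

What differs is the group on C5, and that group sits directly on a reacting atom. The other three cyano partners are `[N:8]#[C:5]c1cccc(Cl)c1`, `[N:8]#[C:5]c1ncco1` and `[N:8]#[C:5]c1cc(F)cc(F)c1`. As drawn, the members fall into two groups: the propyl member joins C5 to an open chain, and the other three join it to a ring carbon. The 3-chlorophenyl and 3,5-difluorophenyl groups are six-membered carbon rings, with each halogen next but one to the point of attachment. The oxazol-2-yl group is a five-membered ring, and its point of attachment lies between the ring oxygen and the ring nitrogen.

How high are the barriers, then? One convention covers the energies here: barriers are counted from the separated molecules; unless something else is named they are given in electronic energy, in the gas phase, at ωB97M-V/def2-TZVP//B3LYP-D3(BJ)/def2-SVP. The calculation places the four transition states, in rising order of the barrier in electronic energy above the separated molecules at ωB97M-V/def2-TZVP//B3LYP-D3(BJ)/def2-SVP in the gas phase: the 3,5-difluorophenyl member, 10.5 kcal/mol, and the oxazol-2-yl member, 10.7 kcal/mol, and the 3-chlorophenyl member, 11.3 kcal/mol, about the same; the propyl member, 13.8 kcal/mol. The whole series spans a range of 3.3 kcal/mol between the lowest and the highest value of the barrier in electronic energy above the separated molecules at ωB97M-V/def2-TZVP//B3LYP-D3(BJ)/def2-SVP in the gas phase in the series.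

Now take one quantity at a time, and begin with the reaction energy. Ask what the closed ring of the propyl member, `CCCC1=NCN(CC)O1`, is worth: the calculation arrives at a reaction energy of -26.8 kcal/mol in electronic energy between the separate, relaxed molecules of the two sides at ωB97M-V/def2-TZVP//B3LYP-D3(BJ)/def2-SVP in the gas phase for the propyl member. Its 3-chlorophenyl counterpart comes with a reaction energy of -29.6 kcal/mol in electronic energy between the separate, relaxed molecules of the two sides at ωB97M-V/def2-TZVP//B3LYP-D3(BJ)/def2-SVP in the gas phase for the 3-chlorophenyl member. Ring closure in the oxazol-2-yl case carries a reaction energy of -31.1 kcal/mol in electronic energy between the separate, relaxed molecules of the two sides at ωB97M-V/def2-TZVP//B3LYP-D3(BJ)/def2-SVP in the gas phase for the oxazol-2-yl member. The 3,5-difluorophenyl case stands at a reaction energy of -30.4 kcal/mol in electronic energy between the separate, relaxed molecules of the two sides at ωB97M-V/def2-TZVP//B3LYP-D3(BJ)/def2-SVP in the gas phase for the 3,5-difluorophenyl member.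

Next, a length. How far apart are O7 and C5 at the saddle point? The optimised structures have O7-C5 measuring 1.90 Å at the transition state of the propyl member and O7-C5 measuring 1.89 Å at the transition state of the 3-chlorophenyl member. The remaining pair has O7-C5 measuring 1.86 Å at the transition state of the oxazol-2-yl member and O7-C5 measuring 1.88 Å at the transition state of the 3,5-difluorophenyl member.

Charges come next, and they need a definition: by bond order is meant the Wiberg bond order in the IAO basis, by charge the IAO charge, at B3LYP-D3(BJ)/def2-SVP. Start with the atom that meets C5, and set the four members side by side, in rising order of the charge on O7 at the transition state: the propyl member, -0.45 e, and the 3,5-difluorophenyl member, -0.44 e, and the 3-chlorophenyl member, -0.44 e, about the same; the oxazol-2-yl member, -0.41 e. And what of C5 itself, the atom that carries the varied group? Here we find 0.19 e on C5 at the transition state of the propyl member and 0.18 e on C5 at the transition state of the 3-chlorophenyl member. The ring partners that remain show 0.16 e on C5 at the transition state of the oxazol-2-yl member and 0.18 e on C5 at the transition state of the 3,5-difluorophenyl member.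

How evenly do the two new bonds grow? In the calculation there is a synchronicity of 0.99 at the transition state of the propyl member, and beside it a synchronicity of 0.98 at the transition state of the 3-chlorophenyl member. The other two have a synchronicity of 0.94 at the transition state of the oxazol-2-yl member and a synchronicity of 0.96 at the transition state of the 3,5-difluorophenyl member.

Which of the two new bonds has come further in the propyl member? At the transition state of the propyl member, O7-C5 and C3-N8 are about equally far along. The two forming bonds have made 40% of their change in bond order on average at the transition state of the propyl member. Turning to the oxazol-2-yl member, O7-C5 and C3-N8 are about equally far along at the transition state of the oxazol-2-yl member.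

Where along the path does each transition state lie? The transition state of the propyl member is early, and the transition state of the oxazol-2-yl member is early. To finish the set, the transition state of the 3,5-difluorophenyl member is early, and the transition state of the 3-chlorophenyl member is central.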